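`CC(=O)/[CH:8]=[N+:7](/C)[O-:6].C1CC1[N:2]=[CH2:9]`

The ring to watch at the saddle point has five atoms, C8, N7, O6, C9 and N2, and they belong to the reaction as drawn, `CC(=O)/[CH:8]=[N+:7](/C)[O-:6].C1CC1[N:2]=[CH2:9]>>CC(=O)[C@@H:8]1[N:7](C)[O:6][CH2:9][N:2]1C1CC1`. As drawn, from left to right, this step is a 1,3-dipolar cycloaddition of a nitrone to an imine.

What can be read off the structures alone? Two bonds form, C8-N2 and O6-C9. C8-N7 drops to a single bond, and N2-C9 drops to a single bond. In the drawn reactant N7 carries a formal positive charge and O6 a formal negative one, and the drawn product carries neither. The carbonyl group on C8 and the cyclopropyl group on N2 stay attached throughout. The saddle point in question is the exo one, with the carbonyl group s-trans to the C8-N7 double bond.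

What stands behind each number? The saddle point and the minima on both sides were optimised at B3LYP-D3(BJ)/def2-SVP, and each other level is a single point on those geometries. Three questions stay open. How high is the barrier at each level? What reaction energy does each level give? How far does each single point stand from the geometry's own level?

Here the level is B3LYP-D3(BJ)/def2-SVP in the gas phase, energies are told in electronic energy and a barrier is measured from the separated molecules, save where something else is named. The optimised saddle point comes with a 16.4 kcal/mol barrier at B3LYP-D3(BJ)/def2-SVP in the gas phase, in electronic energy, above the separated molecules. The first single point brings a 25.7 kcal/mol barrier at B3LYP/6-31G(d)//B3LYP-D3(BJ)/def2-SVP in the gas phase, in electronic energy, above the separated molecules. The second single point returns a 17.3 kcal/mol barrier at M06-2X/6-311+G(d,p)//B3LYP-D3(BJ)/def2-SVP in the gas phase, in electronic energy, above the separated molecules.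

And the two sides of the step, what separates them? The optimised minima give a reaction energy of -18.9 kcal/mol at B3LYP-D3(BJ)/def2-SVP in the gas phase, in electronic energy, between the separate, relaxed molecules of the two sides. The first single point brings a reaction energy of -10.7 kcal/mol at B3LYP/6-31G(d)//B3LYP-D3(BJ)/def2-SVP in the gas phase, in electronic energy, between the separate, relaxed molecules of the two sides. The second returns a reaction energy of -25.3 kcal/mol at M06-2X/6-311+G(d,p)//B3LYP-D3(BJ)/def2-SVP in the gas phase, in electronic energy, between the separate, relaxed molecules of the two sides.

That leaves the gap between each single point and the barrier of the geometry's own level. For the first single point, from B3LYP-D3(BJ)/def2-SVP to B3LYP/6-31G(d)//B3LYP-D3(BJ)/def2-SVP the barrier, counted from the separated molecules, rises by 9.3 kcal/mol; both barriers are in electronic energy in the gas phase. For the second, from B3LYP-D3(BJ)/def2-SVP to M06-2X/6-311+G(d,p)//B3LYP-D3(BJ)/def2-SVP the barrier, counted from the separated molecules, moves by 0.9 kcal/mol: the two values count as about the same; both barriers are in electronic energy in the gas phase.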